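`[CH2:1]1[C@H:6]([CH2:2][C@@H:4]([C:7](N2CCCCC2)=O)[CH2:3][CH2:8]1)[c:5]1cc(-n2c(C3CC3)c(C(O)=O)cn2)ccc1`

The ring C6-C1-C8-C3-C4-C2 is what moves here, and I start by drawing the whole molecule around it: `[CH2:1]1[C@H:6]([CH2:2][C@@H:4]([C:7](N2CCCCC2)=O)[CH2:3][CH2:8]1)[c:5]1cc(-n2c(C3CC3)c(C(O)=O)cn2)ccc1`. A neural network potential named OrbMol v2 provided both geometries and energies. I trace the ring atom by atom. All its members are saturated carbons. C1, C8, C3 and C2 carry only hydrogens. C2 sits between the substituted carbons, C6 and C4. The drawing fixes the configuration at both of them.

C6 carries C5, a member of a benzene ring. A single ring carbon separates C5 from the benzene carbon bonded to a pyrazole nitrogen. That pyrazole bears a carboxylic acid on one carbon. A cyclopropyl group sits on the neighbouring carbon, next to the substituted nitrogen. C4 carries C7, the carbonyl carbon of an amide. The amide nitrogen belongs to a piperidine ring. No bond forms or breaks: this is a cyclohexane ring moving out of its chair.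

The bonds alone leave me with questions. How do C5 and C7 stand on the starting chair? Where does the ring go when it moves? How does its puckering develop along the way? What does the climb cost, and what does the return cost?

I take the shape first. C5 on C6 is equatorial and C7 on C4 is equatorial in the starting chair. I keep C5 and C7 in view while the ring moves. The two minima are a chair and a twist-boat. The ring's puckering amplitude is 0.58 Å in the chair, 0.60 Å at the saddle point and 0.80 Å in the twist-boat. The potential was trained to match ωB97M-V with def2-TZVPD. Now I turn to the energy profile and write down its values in order. Counting starts at the first minimum, in gas-phase electronic energy. The path from the chair demands a climb of 10.7 kcal/mol to the saddle point. The path was followed from one initial conformer. I write down a return barrier of 5.5 kcal/mol beside it. The end lies 5.2 kcal/mol above the start. The other chair lies beyond this step and was not computed.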